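The reactant `C[C:3]1=[C:9](C(F)F)[N:7](C)[C:6](=[O:1])[C:4]1=O` is a five-membered ring of C3, C9, N7, C6 and C4. N7 carries a methyl group and is bonded to C6, which bears the carbonyl oxygen O1. C6 is joined directly to C4, a second carbonyl carbon, and C4 is joined to C3. C3 carries a methyl group, C9 carries a difluoromethyl group, and the ring's carbon-carbon double bond links these two atoms. The reaction as drawn runs `C[C:3]1=[C:9](C(F)F)[N:7](C)[C:6](=[O:1])[C:4]1=O>>C[C:3](/[C:9](C(F)F)=[N:7]/C)=[C:4]=O.[C-:6]#[O+:1]`. The step drawn here, read from left to right, is a loss of carbon monoxide from a pyrrole-2,3-dione to an imidoylketene. Both ring bonds of C6 are lost: N7-C6 breaks and C6-C4 breaks, so C6 leaves with O1 as carbon monoxide. N7-C9 rises to a double bond, C4-C3 rises to a double bond, and C3-C9 drops to a single bond. C6-O1 ends as the triple bond of carbon monoxide.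

The forecaster reasoned that breaking two bonds to one carbon in a single step would be costly. The forecaster expected the methyl groups on C3 and N7 to donate into the forming ketene and imine and so to moderate the barrier. It argued that the difluoromethyl group on C9 would make the imine nitrogen less willing to donate. It reasoned that the N7 lone pair would have to give up its donation into the C6 carbonyl, and that this would add to the barrier. The forecaster argued that trading two sigma bonds for the extra pi bond of carbon monoxide and a cumulated ketene would be unfavourable on electronic energy. It expected the gain in conjugation to compensate only in part, so the step should end clearly uphill.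

Energies are given in electronic energy at ωB97M-V/def2-TZVP//B3LYP-D3(BJ)/def2-SVP in the gas phase, unless something else is named, and a barrier is counted from the reactant at its lowest located minimum. For the climb to the saddle point the calculation finds a barrier in electronic energy above the reactant at its lowest located minimum at ωB97M-V/def2-TZVP//B3LYP-D3(BJ)/def2-SVP in the gas phase that comes to 48.7 kcal/mol. The blind forecast of 36.0 kcal/mol for the barrier in electronic energy above the reactant at its lowest located minimum at ωB97M-V/def2-TZVP//B3LYP-D3(BJ)/def2-SVP in the gas phase was 12.7 kcal/mol too low.

The count can also start elsewhere, and the path's own end yields a barrier in electronic energy above the minimum at the reactant end of the path at ωB97M-V/def2-TZVP//B3LYP-D3(BJ)/def2-SVP in the gas phase that comes to 48.6 kcal/mol.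

Turning to the method, on the geometries optimised at B3LYP-D3(BJ)/def2-SVP, the saddle point's and those of the minima on both sides, the barrier in electronic energy above the reactant at its lowest located minimum in the gas phase comes to 51.0 kcal/mol at B3LYP-D3(BJ)/def2-SVP, 48.1 kcal/mol at M06-2X/def2-TZVP, 54.3 kcal/mol at PBE0-D3(BJ)/def2-TZVP, 52.1 kcal/mol at ωB97X-D/def2-TZVP and 48.7 kcal/mol at ωB97M-V/def2-TZVP. Set against the geometry's own method, in electronic energy in the gas phase, the change from B3LYP-D3(BJ)/def2-SVP to M06-2X/def2-TZVP//B3LYP-D3(BJ)/def2-SVP lowers the barrier, counted from the reactant at its lowest located minimum, by 2.9 kcal/mol. In the same comparison, in electronic energy in the gas phase, the change from B3LYP-D3(BJ)/def2-SVP to PBE0-D3(BJ)/def2-TZVP//B3LYP-D3(BJ)/def2-SVP raises the barrier, counted from the reactant at its lowest located minimum, by 3.3 kcal/mol. And for the last of the three, in electronic energy in the gas phase, the change from B3LYP-D3(BJ)/def2-SVP to ωB97X-D/def2-TZVP//B3LYP-D3(BJ)/def2-SVP raises the barrier, counted from the reactant at its lowest located minimum, by 1.1 kcal/mol.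

The step ends with a reaction energy in electronic energy between the minima at the two ends of the path at ωB97M-V/def2-TZVP//B3LYP-D3(BJ)/def2-SVP in the gas phase that comes to 33.3 kcal/mol. The geometry's own method has a reaction energy in electronic energy between the minima at the two ends of the path at B3LYP-D3(BJ)/def2-SVP in the gas phase that comes to 41.9 kcal/mol. The separated products stand at a reaction energy in electronic energy between the separate, relaxed molecules of the two sides at ωB97M-V/def2-TZVP//B3LYP-D3(BJ)/def2-SVP in the gas phase that comes to 31.6 kcal/mol. As for where the step ends, the blind forecast of 12.0 kcal/mol for the reaction energy in electronic energy between the separate, relaxed molecules of the two sides at ωB97M-V/def2-TZVP//B3LYP-D3(BJ)/def2-SVP in the gas phase was 19.6 kcal/mol too low.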